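`[CH:6]#[N+:8][NH-:7].Fc1c(F)c(F)c([C:2]#[CH:4])c(F)c1F>>Fc1c(F)c(F)c(-[c:2]2[cH:6][n:8][nH:7][cH:4]2)c(F)c1F`

`[CH:6]#[N+:8][NH-:7].COC(=O)c1ccc([C:2]#[CH:4])cc1>>COC(=O)c1ccc(-[c:2]2[cH:6][n:8][nH:7][cH:4]2)cc1`

Read from left to right, both reactions drawn here are of one class: each is a 1,3-dipolar cycloaddition of a nitrile imine to an alkyne.

One group is swapped between these two drawings, and the rest of each drawing is the same. The pentafluorophenyl member has a benzene ring with fluorine on all five free ring positions. The 4-(methoxycarbonyl)phenyl member has a benzene ring with a methyl ester para to the alkyne and hydrogen on the other four positions. Either ring is attached directly to C2, an atom that takes on a new bond.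

The alkyne in each reaction is terminal: C2 is triple-bonded to C4, and C4 carries one hydrogen. The other molecule is the same nitrile imine in both reactions, a chain of three atoms. C6 carries one hydrogen and is triple-bonded to N8, the central nitrogen with the formal positive charge. N8 is singly bonded to N7, which carries one hydrogen and the formal negative charge.

Two bonds form in both reactions, C6-C2 and N7-C4, and no bond breaks. C6-N8 and C2-C4, each drawn triple at the start, end up as bonds of the new ring.

Each product is a pyrazole, a ring of five atoms running C2, C6, N8, N7, C4. N7 carries its hydrogen, N8 carries none, C6 and C4 carry one hydrogen each, and C2 carries the changed group.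

All barriers here are electronic energies in the gas phase; the geometries come from B3LYP-D3(BJ)/def2-SVP for both levels; the two barriers have the same kind of zero: the separated molecules; two barriers that lie 1.0 kcal/mol or less apart count as too close to call.

At B3LYP/def2-SVP the calculation gives 10.5 kcal/mol for the pentafluorophenyl member and 12.0 kcal/mol for the 4-(methoxycarbonyl)phenyl member, a gap of 1.5 kcal/mol with the pentafluorophenyl member as the lower.

The pentafluorophenyl member comes to a barrier of 5.2 kcal/mol at B3LYP-D3(BJ)/def2-SVP, the 4-(methoxycarbonyl)phenyl member to one of 6.7 kcal/mol: the two lie 1.5 kcal/mol apart, and the pentafluorophenyl member has the lower barrier.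

With the change of level the pentafluorophenyl member's barrier moves by -5.3 kcal/mol and the 4-(methoxycarbonyl)phenyl member's by -5.3 kcal/mol; the gap, the 4-(methoxycarbonyl)phenyl member's barrier less the pentafluorophenyl member's, stays at +1.5 kcal/mol: unchanged to the tenth.

With 107 pairs of 111 reactions of this class counted, barriers move by 5.4 kcal/mol in the median, gaps by 0.4 kcal/mol, each taken without its sign; in eight of ten pairs the gap moves by 0.8 kcal/mol at most; taken over the 54 pairs whose gap is called at B3LYP/def2-SVP: the same order at B3LYP-D3(BJ)/def2-SVP in 41, the other order in none, too close to call in 13; this pair is one of those counted.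

If a further pair of this class is in question, take the gap at B3LYP/def2-SVP as the estimate of the gap at B3LYP-D3(BJ)/def2-SVP, usually to within 0.8 kcal/mol; against a gap's 0.4 kcal/mol, a barrier's own median move is 5.4 kcal/mol: twice as much or more; the 0.8 kcal/mol comes from the spread of the gaps' moves and says nothing of the error of either level.

This pair's own move of the gap, 0.0 kcal/mol, lies within the 0.8 kcal/mol that covers eight cases of ten; the order of the two holds, with the pentafluorophenyl member the lower at B3LYP/def2-SVP as at B3LYP-D3(BJ)/def2-SVP.

How often such an estimate holds was counted on some computed cases of the class; for further cases it may hold less often.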